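`C[SiH2:7][CH2:1][C@@H:3](C)[F:5]`

A: Si7 carries a methyl group and two hydrogens. Next to it stands C1, a methylene carbon, and C1 is joined to C3, which carries a methyl group, a hydrogen and F5. Si7 and F5 are not bonded to each other; three bonds lie between them: Si7-C1, C1-C3 and C3-F5.

B: Where does the drawing take this molecule?

A: As drawn, the step is `C[SiH2:7][CH2:1][C@@H:3](C)[F:5]>>C[SiH2:7][F:5].C[CH:3]=[CH2:1]`.

B: What has to change between the two sides?

A: Si7-F5 forms, and Si7-C1 and C3-F5 break. C1-C3 rises to a double bond. One molecule gives two, `C[SiH2]F` and `C=CC`.

B: And the groups around the reacting atoms?

A: The methyl group on Si7 and the methyl group on C3 keep their bonds, and so do the two hydrogens on Si7. C3 is drawn as a stereocentre in the reactant, and in `C=CC` it is a doubly bonded carbon with no stereo mark. As drawn, from left to right, this step is a four-centre beta-elimination of a 2-substituted ethylsilane.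

B: Where were the structures found?

A: The saddle point and the minima on both sides were optimised at B3LYP-D3(BJ)/def2-SVP in gas phase. Every other level here is a single point on those structures.

B: Then three questions stand open. What does taking away the dispersion term do to the barrier? What does B3LYP-D3(BJ)/def2-TZVP do to it? What does PBE0-D3(BJ)/def2-SVP do to it?

A: What follows is electronic energy at B3LYP-D3(BJ)/def2-SVP in the gas phase, with each barrier counted from the reactant at its lowest located minimum, wherever nothing else is named. On the dispersion term, at B3LYP-D3(BJ)/def2-SVP, in electronic energy, the D3(BJ) dispersion term moves the barrier, counted from the reactant at its lowest located minimum, by 0.8 kcal/mol: the two values count as about the same.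

B: And the change of basis set?

A: Set against B3LYP-D3(BJ)/def2-SVP, B3LYP-D3(BJ)/def2-TZVP//B3LYP-D3(BJ)/def2-SVP lowers the barrier, counted from the reactant at its lowest located minimum, by 3.7 kcal/mol; both barriers are in electronic energy in the gas phase.

B: And the last level?

A: Set against B3LYP-D3(BJ)/def2-SVP, PBE0-D3(BJ)/def2-SVP//B3LYP-D3(BJ)/def2-SVP raises the barrier, counted from the reactant at its lowest located minimum, by 1.9 kcal/mol; both barriers are in electronic energy in the gas phase.

B: Now the barriers themselves, in that same order, with the geometry's own level at the head.

A: In the calculation, level after level on the same structures (the saddle point and the minima on both sides, from B3LYP-D3(BJ)/def2-SVP), the barrier in electronic energy above the reactant at its lowest located minimum in the gas phase reads 33.5 kcal/mol at B3LYP-D3(BJ)/def2-SVP, 34.3 kcal/mol at B3LYP/def2-SVP, 29.8 kcal/mol at B3LYP-D3(BJ)/def2-TZVP and 35.4 kcal/mol at PBE0-D3(BJ)/def2-SVP.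

B: What does the reaction itself come to, level by level?

A: The calculation gives a -8.0 kcal/mol reaction energy at B3LYP-D3(BJ)/def2-SVP in the gas phase, in electronic energy, between the separate, relaxed molecules of the two sides. Next in the same order stands a -12.7 kcal/mol reaction energy at B3LYP/def2-SVP//B3LYP-D3(BJ)/def2-SVP in the gas phase, in electronic energy, between the separate, relaxed molecules of the two sides. Then come a -16.8 kcal/mol reaction energy at B3LYP-D3(BJ)/def2-TZVP//B3LYP-D3(BJ)/def2-SVP in the gas phase, in electronic energy, between the separate, relaxed molecules of the two sides and a -2.8 kcal/mol reaction energy at PBE0-D3(BJ)/def2-SVP//B3LYP-D3(BJ)/def2-SVP in the gas phase, in electronic energy, between the separate, relaxed molecules of the two sides.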